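One drawn step lies in front of me, and I copy it out: `C[C:9]#[N+:8][S-:6].COC(=O)O[CH:4]=[C:1](C)C>>COC(=O)O[C@@H:4]1[C:9](C)=[N:8][S:6][C:1]1(C)C`. The forecaster's first thought was that the carbonate oxygen on C4 should push electron density toward C1. I pause there and fix the names. As drawn, from left to right, this step is a 1,3-dipolar cycloaddition of a nitrile sulfide to an alkene. Partner A is `C[C:9]#[N+:8][S-:6]`, which bears S6, N8 and C9, and partner B is `COC(=O)O[CH:4]=[C:1](C)C`, which bears C1 and C4.

I read the drawing before anything else. C9 and S6 are the two ends of partner A, with N8 between them. C4 and C1 are the two carbons of the double bond in partner B. C4 carries the carbonate oxygen and one hydrogen. C1 carries two methyl groups. C9-C4 is one new bond and S6-C1 is the other. The product as drawn holds a five-membered ring.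

Back to the forecaster. I follow its line of thought. The forecaster reasoned that C1 would be the nucleophilic carbon and C4 the electrophilic one. It mistook S6 for the electrophilic end of partner A and C9 for the nucleophilic end, though in a nitrile sulfide the sulfur is the nucleophilic end and the carbon the electrophilic one. On that mistaken premise, the forecaster judged that this pairing was the electronically matched one. It argued that sulfur would bond from farther away than carbon. It expected the two methyl groups on C1 to keep S6 at a distance as well. The forecaster concluded that C9-C4 should be considerably more advanced than S6-C1 at the transition state. The forecaster thought that partner A should be a reactive dipole with a small frontier gap. It expected partner B to be electron-rich and expected this to keep the barrier down. It reasoned that the two methyl groups at the sulfur end and the lost conjugation of the dipole would add some cost. The forecaster reasoned that a strongly exothermic step should reach its transition state early, with both bonds still long.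

Now I commit to the calculation. Along the path the bonds change in one stage. I take the forming bonds one at a time. The optimised structure has C9-C4 at 2.21 Å at the transition state. The forecast of 2.25 Å for C9-C4 came out 0.04 Å too long, which counts as a hit. On the sulfur side, the saddle point has S6-C1 at 2.75 Å. The forecast of 2.55 Å for S6-C1 came out 0.20 Å too short. For scale, I set the other end of the path beside them. The path closes with C9-C4 at 1.53 Å at the product end of the path and S6-C1 at 1.88 Å.

How far have the bonds come? Charges are IAO charges and bond orders are Wiberg bond orders in the IAO basis, at B3LYP-D3(BJ)/def2-SVP. The saddle point shows C9-C4 with a bond order of 0.31 at the transition state and S6-C1 with a bond order of 0.25. Inside the partners, I note C9-N8 with a bond order of 2.18 and C4-C1 with a bond order of 1.53. I put the forming bonds on a scale. C9-C4 stands at 32% of its change in bond order, and S6-C1 stands at 27% of its change in bond order. The two forming bonds have made 30% of their change in bond order on average. The blind forecast that the transition state would be early holds: the transition state is early.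

Now I need the cost. Energies are given in electronic energy at ωB97M-V/def2-TZVP//B3LYP-D3(BJ)/def2-SVP in the gas phase, unless something else is named, and a barrier is counted from the complex of the two partners. The whole path carries a reaction energy in electronic energy between the minima at the two ends of the path at ωB97M-V/def2-TZVP//B3LYP-D3(BJ)/def2-SVP in the gas phase that comes to -39.4 kcal/mol. I split the climb next, into distortion and interaction. The electronic distortion energy of partner B at B3LYP-D3(BJ)/def2-SVP in the gas phase, 10.6 kcal/mol, is smaller than that of partner A, 16.8 kcal/mol. The 16.8 kcal/mol of electronic energy to distort partner A, the 10.6 kcal/mol of electronic energy to distort partner B and the electronic interaction energy of -19.3 kcal/mol between them add up to the barrier of 8.1 kcal/mol in electronic energy above the separated molecules at B3LYP-D3(BJ)/def2-SVP in the gas phase. Finally I count from the complex, and the calculation gives a barrier of 21.6 kcal/mol in electronic energy above the complex of the two partners at ωB97M-V/def2-TZVP//B3LYP-D3(BJ)/def2-SVP in the gas phase. The blind forecast of 12.0 kcal/mol for the barrier in electronic energy above the complex of the two partners at ωB97M-V/def2-TZVP//B3LYP-D3(BJ)/def2-SVP in the gas phase came out 9.6 kcal/mol too low.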